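The bonds that change can be read off the reaction `CO/[CH:8]=[CH:5]/[CH2:4][O:3][CH:1]=[CH2:7]>>CO[C@H:8]([CH2:7][CH:1]=[O:3])[CH:5]=[CH2:4]`. The reactant is an allyl vinyl ether whose allyl end carries a methoxy group, and the product is an aldehyde with a vinyl group and a methoxy group on one carbon. C7-C8 forms and O3-C4 breaks, and the reacting atoms form a ring of six atoms, a boat, at the transition state.

Atom by atom, the IAO charge, at B3LYP-D3(BJ)/def2-SVP, in e at the reactant end of the path, then at the transition state, then at the product end: C7 -0.40, -0.39, -0.31; C1 0.08, 0.16, 0.27; O3 -0.33, -0.45, -0.38; C4 -0.04, -0.15, -0.29; C5 -0.22, -0.20, -0.13; C8 0.07, 0.13, 0.10. O3 is the ether oxygen between the vinyl group and the allylic methylene group, and C4 is the carbon of that methylene group; among the labelled atoms O3 and C4 have become more negative on the way to the transition state, by 0.12 e and 0.11 e, more than any other.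

Bond by bond, the Wiberg order (IAO basis, at B3LYP-D3(BJ)/def2-SVP) at the reactant end of the path, the transition state, the product end: C7-C8 0.00, 0.26, 0.98; O3-C4 0.92, 0.29, 0.00; C1-O3 1.09, 1.46, 1.93; C4-C5 1.03, 1.52, 1.97; C7-C1 1.85, 1.50, 0.99; C5-C8 1.82, 1.39, 1.01. O3-C4 is the single bond from the ether oxygen to the methylene carbon, while C7-C8 joins the terminal carbon of the vinyl group to the carbon that bears the methoxy group. In the calculation, at the transition state O3-C4, which breaks, has gone through 69% of its change in bond order, the most among the bonds that form or break, and C7-C8, which forms, through 26%, the least. The synchronicity at the transition state is 0.55: it is counted only over the bonds that form or break (C7-C8 and O3-C4), not over those that only change their order, and 1 would mean that all of them have gone through the same share of their change in bond order. In the mode that belongs to the single imaginary frequency of 331i cm-1 at the transition state, O3-C4 has the largest share of the stretching of the two forming and breaking bonds: 59%. Reactant end of the path, transition state, product end: in that order, the sum of the Wiberg orders of the changing bonds that end at one atom: O3 (O3-C4 and C1-O3): 2.01, 1.75, 1.93, the transition state's the lowest of the three; C4 (O3-C4 and C4-C5): 1.95, 1.81, 1.97, the transition state's the lowest of the three. For this transfer of the allyl group from oxygen to carbon the calculation gives a barrier of 36.9 kcal/mol in electronic energy above the reactant at its lowest located minimum at ωB97M-V/def2-TZVP//B3LYP-D3(BJ)/def2-SVP in the gas phase.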